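`CC(=O)[CH:7]=[N+:9]=[N-:2].NC(=O)[CH:8]=[CH2:5]`

Take the ring of five atoms in which the bonds change: C7, N9, N2, C8 and C5. You can read it off the reaction as drawn: `CC(=O)[CH:7]=[N+:9]=[N-:2].NC(=O)[CH:8]=[CH2:5]>>CC(=O)[C@@H:7]1[N:9]=[N:2][C@H:8](C(N)=O)[CH2:5]1`. The step drawn here, read from left to right, is a 1,3-dipolar cycloaddition of a diazo compound to an alkene.

What are the two molecules on the left? The first is diazoacetone. Its C7 carries the acetyl group and one hydrogen, and the diazo unit has a formal positive charge on N9 and a formal negative charge on the end atom, N2. The second is acrylamide, in which C8 bears the primary amide group and C5 is the methylene end of the double bond.

And on the right? You have one molecule, a pyrazoline with no formal charges. Which bonds are new there? There are two: C7-C5 forms between the diazo carbon and the methylene end, and N2-C8 forms between the end nitrogen and the carbon bearing the amide group. Which bonds lose order in the drawing? C7-N9 drops to a single bond, and C5-C8 drops to a single bond.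

Where do the groups end up? C5 is the ring atom between the two carbons that carry the acetyl and amide groups, and those two carbons are stereocentres in the product.

Energies, geometries and harmonic frequencies alike come from B3LYP-D3(BJ)/def2-SVP, gas phase; the class is one in which two molecules become one; both reaction energies are differences between the separate, relaxed molecules of the two sides, product side less reactant side; each species counts as an ideal gas at 1 atm, 298.15 K. For this step the calculation gives a reaction energy of -28.7 kcal/mol in electronic energy and of -11.2 kcal/mol in free energy: its correction is +17.5 kcal/mol. By itself the entropy term is +14.2 kcal/mol: of two molecules' translation and rotation only one molecule's is left in the product; zero-point energy and thermal enthalpy make up the other +3.3 kcal/mol of the correction. Over 22,021 computed steps of every class in which two molecules become one (up to 28 non-hydrogen atoms), the corrections have their median at +18.1 kcal/mol; +16.1 kcal/mol to +19.7 kcal/mol holds four in five; so a step of no known class is estimated by its electronic reaction energy plus 18.1 kcal/mol, with 2.0 kcal/mol as the margin. The margin is too narrow for some kinds of joining, though, whose correction is only about 15 kcal/mol. The 719 steps counted for this class have their median correction at +18.4 kcal/mol, and four in five of the corrections lie between +17.2 kcal/mol and +19.5 kcal/mol; the step told here stands inside that range. The reaction energy in free energy of a further step of this class is estimated by its electronic reaction energy plus 18.4 kcal/mol, the margin being 1.2 kcal/mol, that range's farthest reach from its median; neither margin says how accurate a reaction energy is at this level: each measures the spread of the correction. The coarser rule, worked on this step, gives -10.6 kcal/mol where the calculation has -11.2 kcal/mol: 0.6 kcal/mol apart, inside the coarser rule's margin of 2.0 kcal/mol. With the class known, -28.7 kcal/mol plus 18.4 kcal/mol comes to -10.3 kcal/mol, which leaves 0.9 kcal/mol to the computed -11.2 kcal/mol, inside the class's margin of 1.2 kcal/mol; of the two the rule by the count of molecules lands nearer.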